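`Brc1ccc(-c2c[c:9]([O:10][CH2:7][CH:1]=[CH2:5])[cH:4][cH:6][cH:3]2)cc1>>Brc1ccc(C2=C[C:9](=[O:10])[C@H:4]([CH2:5][CH:1]=[CH2:7])[CH:6]=[CH:3]2)cc1`

`c1c(C2CC2)[cH:3][cH:6][cH:4][c:9]1[O:10][CH2:7][CH:1]=[CH2:5]>>C1=C(C2CC2)[CH:3]=[CH:6][C@H:4]([CH2:5][CH:1]=[CH2:7])[C:9]1=[O:10]`

Taken from left to right as drawn, the one reaction is a Claisen-type [3,3]-sigmatropic rearrangement of an allyl vinyl or allyl aryl ether, sulfide or amine and so is the other.

One group separates the two reactions: the 4-bromophenyl member carries a 4-bromophenyl ring where the cyclopropyl member carries a cyclopropyl ring. On the left-hand side of each reaction stands an ether, in which O10 joins C9 of a benzene ring to C7 of a three-carbon chain, with a double bond between C1 and the chain end C5. On the right-hand side stands a six-membered ring ketone with O10 as its carbonyl oxygen, and C4 of that ring bears the three-carbon chain through C5, with a double bond between C1 and the chain end C7. The right-hand side has the new bond C4-C5, and O10-C7 is lost. C9-O10 rises to a double bond, and C7-C1 and C6-C3 each rise to a double bond as well. C1-C5, C4-C9 and C4-C6 each drop to a single bond. The changed group stands on a ring carbon without a label, which is bonded to C3 and to a second unlabelled ring carbon, itself bonded to C9. On both sides the group's ring carbon is next to C3, two bonds from C9 and three bonds from C4. In the benzene ring of the left-hand side it has two ring bonds of the same kind; on the right-hand side it has a single bond to C3 and a double bond to the second unlabelled carbon.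

Both reaction energies are defined alike: the difference between the reactant and the product, each at its lowest located minimum, with the left-hand side subtracted; reactants and products keep the structures optimised at B3LYP-D3(BJ)/def2-SVP, where their harmonic frequencies are computed as well; the reaction energies compared come from the single level B3LYP-D3(BJ)/def2-SVP, for the gas phase; a difference of 1.0 kcal/mol or less is too close to call; above that, the lower reaction energy is the more negative or less positive one; free energy is meant at 298.15 K, with each molecule as an ideal gas at 1 atm.

The 4-bromophenyl member has a reaction energy of 10.3 kcal/mol in electronic energy, the cyclopropyl member one of 9.2 kcal/mol; the difference comes to 1.1 kcal/mol, and the lower value belongs to the cyclopropyl member.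

Taken in free energy, the reaction energy is 9.2 kcal/mol in the 4-bromophenyl member's case and 7.8 kcal/mol in the cyclopropyl member's; the difference comes to 1.4 kcal/mol, and the lower value belongs to the cyclopropyl member.

Run the cyclopropyl member's reaction forwards and the 4-bromophenyl member's backwards, on paper: the energy of that exchange is the cyclopropyl member's reaction energy less the 4-bromophenyl member's.

On going from electronic energy to free energy the reaction energy of the 4-bromophenyl member shifts by -1.1 kcal/mol, the one of the cyclopropyl member by -1.4 kcal/mol; the difference reads -1.1 kcal/mol in electronic energy and -1.4 kcal/mol in free energy and so changes by 0.3 kcal/mol.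

Within the class (1,477 counted pairs from 1,515 reactions), the median sizes are 0.7 kcal/mol for the shift of a reaction energy and 0.6 kcal/mol for the change of a difference; in eight pairs out of ten the change stays at 1.2 kcal/mol or less; of 1,083 pairs with a lower member in electronic energy, that member is still the lower in free energy in 939, the other one in none, and the call is too close in 144; this pair is part of that count.

If a further pair from the class is to be judged, carry the difference in electronic energy over unchanged; eight times out of ten the difference in free energy lies within 1.2 kcal/mol of that; in 939 of the 1,083 ranked pairs the lower member stays the same; for a single reaction energy the median shift is 0.7 kcal/mol, above the difference's 0.6 kcal/mol yet under two times that; the accuracy of the harmonic treatment is not what these counts test.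

For this pair the rule is off by 0.3 kcal/mol, a miss within the 1.2 kcal/mol that covers eight pairs in ten; in electronic energy as in free energy, the lower reaction energy belongs to the cyclopropyl member.

How often such an estimate holds was counted on some computed cases of the class; for further cases it may hold less often.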